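Let us start at the board with the azide `[N-:3]=[N+:5]=[N:9]c1c(F)c(F)c(F)c(F)c1F`, which all four members share. We call its chain N9, N5 and N3: N9 carries a benzene ring bearing five fluorine atoms, N5 stands in the middle, and N3 is the open end of the chain. In the trifluoromethyl member its partner is the alkyne `[CH:6]#[C:7]CC(F)(F)F`. There C6 is the terminal carbon with its hydrogen, and C7 carries a methylene group, which in turn carries the trifluoromethyl group. Drawn as a whole, the reaction is `Fc1c(F)c(F)c([N:9]=[N+:5]=[N-:3])c(F)c1F.FC(F)(F)C[C:7]#[CH:6]>>Fc1c(F)c(F)c(-[n:9]2[n:5][n:3][cH:6][c:7]2CC(F)(F)F)c(F)c1F`.

Two bonds form in every member: N9-C7 and N3-C6. The product as drawn holds a five-membered ring of three nitrogens and two carbons. The ring with the five fluorine atoms sits on one ring nitrogen, and the methylene group sits on the neighbouring ring carbon.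

Now, what differs? The azide stays as it is, and so does the terminal alkyne carbon with its hydrogen. The change lies on the methylene carbon attached to C7. The partner `[CH:6]#[C:7]CC(F)F` carries the difluoromethyl group there, `[CH:6]#[C:7]COC(F)(F)F` carries the trifluoromethoxy group, and `[CH:6]#[C:7]CF` carries a lone fluorine atom, which gives the fluoro member. We can sort the four by the atom bonded to that methylene carbon. The trifluoromethyl and difluoromethyl members have carbon there, the trifluoromethoxy member has oxygen, and the fluoro member has fluorine. In each case that atom stands two bonds away from C7.

This leaves us with some open questions. How high is each barrier, and which other quantity changes from member to member along with it? We need one convention for all the energies: unless something else is named, barriers are counted from the separated molecules and given in electronic energy, in the gas phase, at ωB97M-V/def2-TZVP//B3LYP-D3(BJ)/def2-SVP.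

Let us put the four barriers on the board. In rising order of the barrier in electronic energy above the separated molecules at ωB97M-V/def2-TZVP//B3LYP-D3(BJ)/def2-SVP in the gas phase: the trifluoromethoxy member, 14.1 kcal/mol; the fluoro member, 15.2 kcal/mol; the difluoromethyl member, 16.9 kcal/mol, and the trifluoromethyl member, 16.9 kcal/mol, about the same. Between them lies a range of 2.8 kcal/mol between the lowest and the highest value of the barrier in electronic energy above the separated molecules at ωB97M-V/def2-TZVP//B3LYP-D3(BJ)/def2-SVP in the gas phase in the series.

We take the other quantities one at a time, beginning with the energy gap between the two sides of each reaction. In rising order of the reaction energy in electronic energy between the separate, relaxed molecules of the two sides at ωB97M-V/def2-TZVP//B3LYP-D3(BJ)/def2-SVP in the gas phase: the trifluoromethoxy member, -73.9 kcal/mol; the fluoro member, -72.3 kcal/mol, and the difluoromethyl member, -72.2 kcal/mol, and the trifluoromethyl member, -71.9 kcal/mol, about the same.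

Next comes the saddle point itself, and for that we need a word on terms: the bond orders are of Wiberg's kind, in the IAO basis, at B3LYP-D3(BJ)/def2-SVP. Where does it stand on the path? The transition state is early in all four members.

How far have the forming bonds come? We look at two members in turn. N9-C7 stands at 20% of its change in bond order at the transition state of the trifluoromethyl member, and N3-C6 stands at 26% of its change in bond order. N9-C7 stands at 20% of its change in bond order at the transition state of the trifluoromethoxy member, and N3-C6 stands at 25% of its change in bond order.

How evenly do the two bonds change? The calculation assigns a synchronicity of 0.89 at the transition state of the trifluoromethoxy member and a synchronicity of 0.88 at the transition state of the fluoro member. The remaining pair has a synchronicity of 0.86 at the transition state of the difluoromethyl member and a synchronicity of 0.85 at the transition state of the trifluoromethyl member.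

One distance is left for us to write up, the gap between N3 and C6 at that point. The optimised structures have N3-C6 at 2.09 Å at the transition state of the trifluoromethoxy member and N3-C6 at 2.09 Å at the transition state of the fluoro member. The remaining pair has N3-C6 at 2.07 Å at the transition state of the difluoromethyl member and N3-C6 at 2.06 Å at the transition state of the trifluoromethyl member.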